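In `CC[C:2]([CH2:3][O:1][CH:8]=[CH2:5])=[CH2:4]>>CC[C:2](=[CH2:3])[CH2:4][CH2:5][CH:8]=[O:1]`, an ethyl group sits on C2, the central carbon of the allyl part of the ether on the left, and the vinyl part, C8 and C5, bears hydrogens alone. The step drawn here, read from left to right, is a Claisen-type [3,3]-sigmatropic rearrangement of an allyl vinyl or allyl aryl ether, sulfide or amine. C2 is joined to C3, a methylene carbon bonded to O1, and by a double bond to C4, a terminal methylene carbon. O1 links C3 to C8, which bears one hydrogen and is doubly bonded to C5, a second terminal methylene carbon. The chain of reacting atoms thus runs C4, C2, C3, O1, C8, C5, with the two methylene ends C4 and C5 at its termini. The ether contains no ring, and the ethyl group is its one carbon substituent outside this chain. One new carbon-carbon bond, C5-C4, forms between those two ends, and one carbon-oxygen bond, O1-C3, breaks. C8-O1 rises to a double bond and C3-C2 rises to a double bond, while C5-C8 drops to a single bond and C2-C4 drops to a single bond. At the saddle point the six reacting atoms form a ring with the shape of a chair. The product `[CH2:3]=[C:2](CC)[CH2:4][CH2:5][CH:8]=[O:1]` is an open-chain aldehyde: C8 now bears O1 as its carbonyl oxygen, C3 has become the methylene end of a new double bond to C2, and the new C5-C4 link joins two methylene groups in the chain between C2 and C8.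

Geometries from B3LYP-D3(BJ)/def2-SVP; on them electronic energies in the gas phase, barriers from the reactant at its lowest located minimum. This step's barrier is 32.1 kcal/mol at B3LYP/def2-SVP and 29.2 kcal/mol at B3LYP-D3(BJ)/def2-SVP: it moves by -2.9 kcal/mol. The 2,091 steps of its class computed alike show -3.3 kcal/mol in the median for that change, eight of ten between -5.2 kcal/mol and -1.6 kcal/mol: this step lies inside that span. What to allow for on a next step of this class computed alike: 1.9 kcal/mol around the barrier at B3LYP/def2-SVP with the class's median added, as in eight of ten or more of these steps. For this step the sum is 28.8 kcal/mol and the barrier at B3LYP-D3(BJ)/def2-SVP 29.2 kcal/mol: 0.4 kcal/mol apart, within the allowance.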